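Look at what sits on the reacting atoms in the reaction as drawn: `C[Se@@:5](=[O:2])[CH2:8]/[CH:1]=[CH:7]/c1ccccc1F>>C[Se:5][O:2][C@@H:7](c1ccccc1F)[CH:1]=[CH2:8]`. The step drawn here, read from left to right, is a [2,3]-sigmatropic rearrangement of an allylic sulfoxide or selenoxide (the Mislow-Evans type). What do you see at selenium in `C[Se@@:5](=[O:2])[CH2:8]/[CH:1]=[CH:7]/c1ccccc1F`? Se5 carries a methyl group, the oxygen O2, drawn with a double bond, and the methylene carbon C8, and it is drawn as a stereocentre. C8 is the end of an allyl chain: next to it stands C1, and C1 is drawn double to C7, which bears a hydrogen and an ortho-fluorophenyl ring. Which bonds change? C7-O2 forms and C8-Se5 breaks. C7-C1 drops to a single bond, C1-C8 rises to a double bond, and Se5-O2 drops to a single bond. And what do you get? In `[CH2:8]=[CH:1][C@@H:7]([O:2][Se:5]C)c1ccccc1F`, C7 is a stereocentre bearing O2, the fluorophenyl ring, a hydrogen and C1, while C1 and C8 form a terminal vinyl group. O2 stands between C7 and Se5. At the saddle point, the reacting atoms form a ring of five atoms: Se5, O2, C7, C1 and C8. A solvent model enters by single points alone, on the geometries optimised in the gas phase; barriers are heights above the reactant at its lowest located minimum; one level serves throughout, B3LYP-D3(BJ)/def2-SVP, and the energies are electronic. This step's barrier stands at 8.0 kcal/mol in the gas phase and at 9.8 kcal/mol in a conductor-like polarizable continuum model of toluene; that makes a shift of +1.8 kcal/mol. In the class as counted, 157 steps, a median shift of +1.5 kcal/mol is found, and a span of +1.0 kcal/mol to +1.8 kcal/mol for eight of ten; this step is one of the counted; it lies at the upper edge of that span. Where a further step of this class comes in, the barrier in the conductor-like model of toluene is estimated as the one in the gas phase plus 1.5 kcal/mol, the margin being 0.5 kcal/mol, the farthest that the span runs from its median; the margin is as wide as the shift scatters in the class and says nothing of a model's accuracy. Worked through for this step, 8.0 kcal/mol plus 1.5 kcal/mol equals 9.5 kcal/mol, beside 9.8 kcal/mol computed in the conductor-like model of toluene; the gap, 0.3 kcal/mol, lies inside the margin; without the 1.5 kcal/mol of the rule the gap is 1.8 kcal/mol. With the geometries unchanged, a better level, ωB97M-V/def2-TZVP, gives this step a gas-phase barrier of 16.3 kcal/mol.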